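The groups around the reacting atoms can be read straight from the reaction as drawn, `COC(=O)[N-:3][N+:4](C)=[CH2:9].CO[CH:7]=[CH2:6]>>COC(=O)[N:3]1[N:4](C)[CH2:9][CH2:6][C@@H:7]1OC`. In the molecule with the two nitrogens, N3 bears the formal negative charge and an ester group, attached through the carbonyl carbon. Next to it, N4 bears the formal positive charge and a methyl group, and a double bond joins N4 to C9, a methylene end with nothing on it but its two hydrogens. The three atoms N3, N4 and C9 therefore make up a chain with N4 in the middle and a reacting atom at each end. In the alkene, C7 bears a methoxy group, attached through oxygen, and one hydrogen, while C6 is a methylene end. The double bond between C6 and C7 thus offers two carbons to the two ends of the chain. The labels say how they pair up: C9 meets C6 and N3 meets C7. C9-C6 forms, joining the two methylene ends, and N3-C7 forms in the same step, joining the nitrogen that bears the ester group to the carbon that bears the methoxy group. C9-N4 drops to a single bond, and C6-C7 drops to a single bond. The formal charges on N3 and N4 are absent from the product as drawn. That product is a five-membered ring of two adjacent nitrogens and three carbons, with the ester group on one nitrogen, the methyl group on the other, and the methoxy group on the ring carbon next to the ester-bearing nitrogen. That ring carbon is drawn with a defined configuration. The transition state of this step has the endo shape. How high is the barrier to reach it?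

Energies are electronic, at B3LYP-D3(BJ)/def2-SVP; the barrier is counted from the complex of the two partners; each number in a solvent rests on single points at the gas-phase geometries and is set against the gas phase; 0.5 kcal/mol or less counts as about the same. The calculation finds a barrier of 6.3 kcal/mol in the gas phase. In acetonitrile the conductor-like model raises the barrier by 0.5 kcal/mol and SMD raises it by 0.4 kcal/mol: both count as about the same as in the gas phase. In toluene the conductor-like model raises the barrier by 0.2 kcal/mol and SMD lowers it by 0.1 kcal/mol: both count as about the same as in the gas phase. In the conductor-like model the barrier comes out about the same in acetonitrile and in toluene: 0.3 kcal/mol apart. Charges are IAO charges. The labelled atoms are, as drawn, N3, N4, C9, C6 and C7: C9-C6 and N3-C7 are the new bonds, C9-N4 drops to a single bond and C6-C7 drops to a single bond. Signs aside, the labelled atoms bear 0.16 e less charge at the transition state than at the reactant end of the path. Of every 100 steps computed alike whose labelled atoms bear over 0.10 e less charge, signs aside, at the transition state, acetonitrile in the conductor-like model lowers the barrier in 31, leaves it about the same in 36 and raises it in 33: this step is one of the 36 with about the same barrier; in SMD acetonitrile leaves this step's barrier about the same.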